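The bonds to find are in the reaction as drawn, `FC(F)(F)[C:1]([C@H:4](c1ccccc1)[CH2:6][CH:3]=[CH2:8])=[CH2:7]>>FC(F)(F)/[C:1](=[CH:4]/c1ccccc1)[CH2:7][CH2:8][CH:3]=[CH2:6]`: C8-C7 forms and C6-C4 breaks. Read the labels along the chain with me. C4 is the carbon with the phenyl ring. It is joined to C1, which bears the trifluoromethyl group and the methylene end C7. C4 also carries the arm C6, C3, C8, which ends in a terminal alkene. What happens to the other bonds? C3-C6 rises to a double bond and C4-C1 rises to a double bond, while C8-C3 drops to a single bond and C1-C7 drops to a single bond. Now walk round the reacting atoms, C8, C3, C6, C4, C1, C7, and back to C8: at the transition state they form a ring of six atoms, a boat. As drawn, from left to right, this step is a Cope rearrangement.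

So you have one saddle point. How high is it? Counted from where? And does the number stay put when you change the method? For a start, energies are given in electronic energy at ωB97M-V/def2-TZVP//B3LYP-D3(BJ)/def2-SVP in the gas phase, unless something else is named, and a barrier is counted from the reactant at its lowest located minimum. How high, then? The calculation finds a 45.1 kcal/mol barrier in electronic energy above the reactant at its lowest located minimum at ωB97M-V/def2-TZVP//B3LYP-D3(BJ)/def2-SVP in the gas phase.

From where is that counted? From the lowest minimum of the reactant, as you just heard. What other starting point is there? The path from the saddle point ends on the reactant side in a minimum, and that minimum is a starting point of its own. Start there and you have a 44.8 kcal/mol barrier in electronic energy above the minimum at the reactant end of the path at ωB97M-V/def2-TZVP//B3LYP-D3(BJ)/def2-SVP in the gas phase.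

Now the level of theory. Keep the geometries as they are and change only the method for the energy. The barrier in electronic energy above the reactant at its lowest located minimum in the gas phase, always with the saddle point and the minima on both sides as optimised at B3LYP-D3(BJ)/def2-SVP, comes to 36.5 kcal/mol at B3LYP-D3(BJ)/def2-SVP, 38.9 kcal/mol at PBE0-D3(BJ)/def2-TZVP, 45.0 kcal/mol at ωB97X-D/6-311+G(d,p) and 45.1 kcal/mol at ωB97M-V/def2-TZVP. And what does each change do, set beside the method that made the geometries? Set against B3LYP-D3(BJ)/def2-SVP, PBE0-D3(BJ)/def2-TZVP//B3LYP-D3(BJ)/def2-SVP raises the barrier, counted from the reactant at its lowest located minimum, by 2.4 kcal/mol, both in electronic energy in the gas phase. Set against B3LYP-D3(BJ)/def2-SVP, ωB97X-D/6-311+G(d,p)//B3LYP-D3(BJ)/def2-SVP raises the barrier, counted from the reactant at its lowest located minimum, by 8.5 kcal/mol, both in electronic energy in the gas phase.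

Where does the step lead? The step comes out with a reaction energy in electronic energy between the minima at the two ends of the path at B3LYP-D3(BJ)/def2-SVP in the gas phase that comes to -3.7 kcal/mol. The same path shows a reaction energy in electronic energy between the minima at the two ends of the path at ωB97M-V/def2-TZVP//B3LYP-D3(BJ)/def2-SVP in the gas phase that comes to -2.0 kcal/mol.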